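Question: for the step `O=[C:9]=[C:8](Cl)Cl.CC(=O)N(C)C[C:3]#[CH:5]>>CC(=O)N(C)C[C:3]1=[CH:5][C:8](Cl)(Cl)[C:9]1=O`, how high is the barrier at each level applied to one set of optimised geometries, and how far does each number stand from that of the geometry's own level?

Two bonds have to be made: C8-C5 and C9-C3. In the alkyne, C5 is the terminal carbon that carries the hydrogen, and C3 carries the methylene group on the amide nitrogen. In the ketene, C8 carries the two chlorines and C9 carries the oxygen. The new bonds close a ring of four carbons in the drawn product: C3, C5, C8 and C9. As drawn, C8-C9 drops to a single bond, and the triple bond C3-C5 ends as a double bond. The step drawn here, read from left to right, is a [2+2] cycloaddition of a ketene with an alkyne to a cyclobutenone.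

The saddle point of this step and the minima on both sides were optimised at B3LYP-D3(BJ)/def2-SVP, and every other level is a single point on those geometries. What energy does the saddle point need? What energy separates the two sides of the step? How far does each single point stand from the geometry's own level?

Unless something else is named, barriers are counted from the separated molecules and given in electronic energy, in the gas phase, at B3LYP-D3(BJ)/def2-SVP. For the saddle point of the step, the calculation arrives at a barrier that comes to 8.2 kcal/mol in electronic energy above the separated molecules at B3LYP-D3(BJ)/def2-SVP in the gas phase. Now the single points, taken by the names of their levels. The first yields a barrier that comes to 17.6 kcal/mol in electronic energy above the separated molecules at B3LYP/6-31G(d)//B3LYP-D3(BJ)/def2-SVP in the gas phase. A second brings a barrier that comes to 14.2 kcal/mol in electronic energy above the separated molecules at M06-2X/6-31G(d)//B3LYP-D3(BJ)/def2-SVP in the gas phase. Two of the single points then carry one name and differ in basis set. One of this pair holds a barrier that comes to 13.6 kcal/mol in electronic energy above the separated molecules at ωB97X-D/def2-SVP//B3LYP-D3(BJ)/def2-SVP in the gas phase. The other holds a barrier that comes to 15.0 kcal/mol in electronic energy above the separated molecules at ωB97X-D/6-311+G(d,p)//B3LYP-D3(BJ)/def2-SVP in the gas phase. The last in the row holds a barrier that comes to 17.3 kcal/mol in electronic energy above the separated molecules at ωB97M-V/def2-TZVP//B3LYP-D3(BJ)/def2-SVP in the gas phase.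

Now the two sides of the step, reactants and product. The optimised structures yield a reaction energy of -59.9 kcal/mol in electronic energy between the separate, relaxed molecules of the two sides at B3LYP-D3(BJ)/def2-SVP in the gas phase. The first single point brings a reaction energy of -56.0 kcal/mol in electronic energy between the separate, relaxed molecules of the two sides at B3LYP/6-31G(d)//B3LYP-D3(BJ)/def2-SVP in the gas phase. The second brings a reaction energy of -61.7 kcal/mol in electronic energy between the separate, relaxed molecules of the two sides at M06-2X/6-31G(d)//B3LYP-D3(BJ)/def2-SVP in the gas phase. The pair that shares a name holds a reaction energy of -64.5 kcal/mol in electronic energy between the separate, relaxed molecules of the two sides at ωB97X-D/def2-SVP//B3LYP-D3(BJ)/def2-SVP in the gas phase. Its other member holds a reaction energy of -60.8 kcal/mol in electronic energy between the separate, relaxed molecules of the two sides at ωB97X-D/6-311+G(d,p)//B3LYP-D3(BJ)/def2-SVP in the gas phase. The last in the row holds a reaction energy of -57.3 kcal/mol in electronic energy between the separate, relaxed molecules of the two sides at ωB97M-V/def2-TZVP//B3LYP-D3(BJ)/def2-SVP in the gas phase.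

Now each single point against the geometry's own level, in the same order. For the first single point, going from B3LYP-D3(BJ)/def2-SVP to B3LYP/6-31G(d)//B3LYP-D3(BJ)/def2-SVP, in electronic energy in the gas phase, raises the barrier, counted from the separated molecules, by 9.4 kcal/mol. For the second, going from B3LYP-D3(BJ)/def2-SVP to M06-2X/6-31G(d)//B3LYP-D3(BJ)/def2-SVP, in electronic energy in the gas phase, raises the barrier, counted from the separated molecules, by 6.0 kcal/mol. The pair that shares a name comes next, and going from B3LYP-D3(BJ)/def2-SVP to ωB97X-D/def2-SVP//B3LYP-D3(BJ)/def2-SVP, in electronic energy in the gas phase, raises the barrier, counted from the separated molecules, by 5.4 kcal/mol. For its other member, going from B3LYP-D3(BJ)/def2-SVP to ωB97X-D/6-311+G(d,p)//B3LYP-D3(BJ)/def2-SVP, in electronic energy in the gas phase, raises the barrier, counted from the separated molecules, by 6.8 kcal/mol. For the last single point in the row, going from B3LYP-D3(BJ)/def2-SVP to ωB97M-V/def2-TZVP//B3LYP-D3(BJ)/def2-SVP, in electronic energy in the gas phase, raises the barrier, counted from the separated molecules, by 9.1 kcal/mol.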